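The forecaster pictured a closed loop of bond changes on first seeing `[H]/[N:3]=[C:8](\C)C[CH:2]([C:9]#C)[NH2:7]` and `[H]/[N:7]=[CH:2]/C[C:8](C)([C:9]#C)[NH2:3]`. What do the drawings themselves say? The alkynyl carbon C9 sits on C2 in the reactant and on C8 in the product. H7 sits on the amino nitrogen N7 in the reactant and on N3 in the product. C2-C9 breaks and C8-C9 forms. N7-H7 breaks and N3-H7 forms. The reacting atoms C9, C2, N7, H7, N3 and C8 make a ring of six atoms at the transition state.

The forecaster reasoned that moving a carbon group between two carbon centres should be costly. It thought that an old carbon-carbon bond would have to give way while the new one was still forming at a distance. The forecaster argued that the linear alkynyl carbon could bridge two centres, and it thought that the accompanying shift of the hydrogen between the nitrogens would ease the change. Even so, the forecaster expected the carbon-carbon cleavage to set the cost of the barrier. With like bonds made and lost, the transition state should be central in the forecaster's view. The forecaster expected the hydrogen to remain closer to N7 than to N3 at the saddle point, and it reasoned that N3 would not yet have captured the hydrogen there.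

What must be known before any of this can be weighed? The geometry of the saddle point comes ahead of everything else. Is it a true saddle point? The optimised structure has a single imaginary frequency of 541i cm-1. Which motion does that mode carry? Here of the stretching of the four forming and breaking bonds in the imaginary mode, N7-H7 makes up 62%, and of the stretching of the four forming and breaking bonds in the imaginary mode, N3-H7 makes up 22%. Where, then, is the hydrogen? On the side it leaves, the calculation starts from N7-H7 at 1.02 Å at the reactant end of the path and arrives at N7-H7 at 1.51 Å at the transition state. The forecast of 1.22 Å for N7-H7 was 0.29 Å too short. On the receiving side the same structure shows N3-H7 at 1.13 Å. As to that distance, the forecast of 1.38 Å for N3-H7 was 0.25 Å too long.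

And the carbon pair? The saddle point has C2-C9 at 2.12 Å and C8-C9 at 2.44 Å.

Lengths alone do not say how far each bond has come, and a common scale is needed: by bond order is meant the Wiberg bond order in the IAO basis, by charge the IAO charge, at B3LYP-D3(BJ)/def2-SVP. On that scale N7-H7 stands at 71% of its change in bond order at the transition state, and N3-H7 stands at 68% of its change in bond order. For the carbon bonds, C2-C9 stands at 62% of its change in bond order, while C8-C9 stands at 16% of its change in bond order. Where does the negative charge go meanwhile? The calculation finds C9 with a charge of -0.05 e at the reactant end of the path and C9 with a charge of -0.35 e at the transition state. How far along is the whole set? The computed bond orders say that the four forming and breaking bonds have made 54% of their change in bond order on average. On the place of the saddle point along the path, the blind forecast that the transition state would be central holds: the saddle point is central.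

How high is the climb? A convention has to be fixed for that: what follows is electronic energy at ωB97M-V/def2-TZVP on geometries from B3LYP-D3(BJ)/def2-SVP in the gas phase wherever nothing else is named, with each barrier counted from the minimum at the reactant end of the path. Between the two minima the calculation gives a reaction energy in electronic energy between the minima at the two ends of the path at ωB97M-V/def2-TZVP//B3LYP-D3(BJ)/def2-SVP in the gas phase that comes to 2.6 kcal/mol. Does the height depend on the functional? Across the three, the barrier in electronic energy above the minimum at the reactant end of the path in the gas phase, always with the saddle point and the minima on both sides as optimised at B3LYP-D3(BJ)/def2-SVP, comes to 56.9 kcal/mol at B3LYP-D3(BJ)/def2-SVP, 62.4 kcal/mol at M06-2X/def2-TZVP and 61.3 kcal/mol at ωB97M-V/def2-TZVP. The blind forecast of 48.0 kcal/mol for the barrier in electronic energy above the minimum at the reactant end of the path at ωB97M-V/def2-TZVP//B3LYP-D3(BJ)/def2-SVP in the gas phase was 13.3 kcal/mol too low.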